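`O=[C:1]1[CH2:6][C:8](Cl)=[C:3](Cl)[CH2:7][O:9]1`

What does one group on C8 do to the barrier when this ring gives up carbon dioxide?

I start with the chloro member, `O=[C:1]1[CH2:6][C:8](Cl)=[C:3](Cl)[CH2:7][O:9]1`. I walk round it: C1 with its carbonyl oxygen, then C6, C8, C3, C7, O9, and back to C1. That ring has six atoms. The reaction is `O=[C:1]1[CH2:6][C:8](Cl)=[C:3](Cl)[CH2:7][O:9]1>>O=[C:1]=[O:9].Cl[C:8](=[CH2:6])[C:3](Cl)=[CH2:7]`. C6-C1 breaks. C7-O9 breaks. O9-C1 rises to a double bond, and carbon dioxide leaves. What stays is the diene `[CH2:6]=[C:8](Cl)[C:3](=[CH2:7])Cl`: C6-C8 rises to a double bond, C3-C7 rises to a double bond, and C8-C3 drops to a single bond.

Now the partner, the methoxy member, `CO[C:8]1=[C:3](Cl)[CH2:7][O:9][C:1](=O)[CH2:6]1`. It has the same ring and the same chlorine on C3. One thing is changed: the chlorine on C8 gives way to a methoxy group. So where does that group sit? C8 keeps its neighbours, but it stands in two of the bonds that change order, and it sits next to C6, which is an atom that loses a bond. I note that and move on.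

My question is plain: how high is the barrier in each member? I fix the ground rules: unless something else is named, an energy here is an electronic energy at ωB97M-V/def2-TZVP on geometries from B3LYP-D3(BJ)/def2-SVP in the gas phase, and a barrier is counted from the reactant at its lowest located minimum. Now the barrier itself. Going from the methoxy member to the chloro member raises the barrier in electronic energy above the reactant at its lowest located minimum at ωB97M-V/def2-TZVP//B3LYP-D3(BJ)/def2-SVP in the gas phase by 12.1 kcal/mol, from 35.8 kcal/mol to 47.9 kcal/mol.

I go to the transition states next, and I want bond changes and charges there: bond orders are Wiberg bond orders in the IAO basis and charges are IAO charges, at B3LYP-D3(BJ)/def2-SVP. C6 is bonded to C8, and C7 is bonded to C3. So I ask about C6-C1, then C7-O9. Which of the two has come further in the chloro member? At the transition state of the chloro member, C6-C1 is less advanced than C7-O9. I put the same question to the methoxy member. At the transition state of the methoxy member, C7-O9 is further along than C6-C1.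

How far have the two bonds come on average? The mean share of their change in bond order that the two breaking bonds have made at the transition state of the methoxy member, 47%, is smaller than that at the transition state of the chloro member, 53%. How evenly do they change? The synchronicity at the transition state of the methoxy member, 0.53, is smaller than that at the transition state of the chloro member, 0.68. Where on the path does each saddle point stand? The transition state is central in both members.

Now the charges. What sits on C6, right beside the group? The charge on C6 at the transition state of the methoxy member, -0.35 e, is more negative than that at the transition state of the chloro member, -0.32 e. And on O9, at the other breaking bond? The charge on O9 at the transition state of the methoxy member, -0.46 e, is more negative than that at the transition state of the chloro member, -0.43 e. I check the remaining two atoms of those bonds. The two members are about the same in the charge on C7 and the charge on C1, all at the transition state.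

Where does the step end? The reaction energy in electronic energy between the separate, relaxed molecules of the two sides at ωB97M-V/def2-TZVP//B3LYP-D3(BJ)/def2-SVP in the gas phase for the methoxy member, -3.0 kcal/mol, is lower than that for the chloro member, 1.0 kcal/mol.

I take one last look at the barriers. The barrier in electronic energy above the reactant at its lowest located minimum at B3LYP-D3(BJ)/def2-SVP in the gas phase for the methoxy member, 32.5 kcal/mol, is lower than that for the chloro member, 42.2 kcal/mol.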